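`[BH3-:8][NH3+:3].Fc1ccccc1C[CH:5]=[O:9]`

Two bonds have to be made and two broken: H3-O9 forms, H8-C5 forms, H3-N3 breaks, B8-H8 breaks, and in the same step C5-O9 drops to a single bond. The hydrogens H3 and H8 start on the same molecule, ammonia borane, `[BH3-:8][NH3+:3]`. In it, B8 carries three hydrogens, H8 among them, and a formal negative charge. N3 also carries three hydrogens, H3 among them, and a formal positive charge. B8 and N3 are joined directly. The other molecule, `Fc1ccccc1C[CH:5]=[O:9]`, is an aldehyde. Its carbonyl carbon, C5, carries one hydrogen, is double-bonded to O9, and is joined to a methylene group. That methylene group links C5 to a benzene ring. The ring is six-membered and carries one fluorine atom, on the carbon next to the one that bears the methylene group. No substituent other than this methylene group and the hydrogen stands on C5, and O9 carries no other group. Two products are drawn. One is `[BH2:8][NH2:3]`, in which B8 carries two hydrogens, N3 carries two hydrogens, the two atoms remain joined, and both are drawn uncharged. The other is the alcohol `[OH:9][CH2:5]Cc1ccccc1F`. In this alcohol, C5 carries two hydrogens, the former H8 and the one it had in the aldehyde, and O9 is the oxygen of a hydroxyl group that bears the former H3. The methylene group stays on C5, and the fluorine atom stays on its ring carbon.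

43 reactions that we have computed ourselves make up a card of this reaction's class: each, as drawn, a transfer of two hydrogens from an amine borane to a carbonyl group, each with a path that joins its two ends; all of them pair ammonia borane or an amine borane with an aliphatic aldehyde. At ωB97M-V/def2-TZVP//B3LYP-D3(BJ)/def2-SVP in the gas phase, all energies are electronic; a barrier counts from the separated molecules. The card's median barrier is 2.9 kcal/mol, and eight of ten of its barriers lie between 0.8 kcal/mol and 5.4 kcal/mol. Tried on its own members, each left out in turn, the median of the others misses the calculated barrier by 1.8 kcal/mol on the mean; 65% of these estimates lie within two kcal/mol. Made without this reaction, the estimate is 2.9 kcal/mol. Computed for this reaction itself, the barrier is 3.9 kcal/mol. Against the card's middle eight tenths this barrier lies inside the span. The estimate is 1.0 kcal/mol too low; this miss is smaller than the card's mean error, 1.8 kcal/mol. At the saddle point, H3-O9: between 1.33 Å and 1.41 Å in eight of ten of the card's reactions, 1.38 Å by the card's estimate, 1.37 Å in the calculation; H8-C5: between 1.36 Å and 1.42 Å in eight of ten of the card's reactions, 1.39 Å by the card's estimate, 1.41 Å in the calculation; H3-N3: between 1.13 Å and 1.16 Å in eight of ten of the card's reactions, 1.14 Å by the card's estimate, 1.14 Å in the calculation; B8-H8: between 1.35 Å and 1.38 Å in eight of ten of the card's reactions, 1.37 Å by the card's estimate, 1.36 Å in the calculation. As judged by how far its bonds have changed, the saddle point is early.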